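Bonds to make and break in `[CH:6]#[N+:8][CH2-:3].CS[CH:4]=[CH2:2]>>CS[C@H:4]1[CH:6]=[N:8][CH2:3][CH2:2]1`: C6-C4 and C3-C2 form, and no bond breaks outright. C4-C2 drops to a single bond. Reading the left side, `[CH:6]#[N+:8][CH2-:3]` is a chain of three heavy atoms: C6 carries one hydrogen, N8 in the middle carries the formal plus charge, and C3 is a methylene end with the formal minus charge. In `[CH2:2]=[CH:4]SC` the double bond runs between C4 and C2; C4 carries the sulfur with its methyl group, and C2 is a bare methylene end. Each end of the chain takes one end of that double bond: C6 goes to the sulfur-bearing C4, and C3 goes to C2. The drawn product `CS[C@H:4]1[CH:6]=[N:8][CH2:3][CH2:2]1` has a ring of five atoms, C4, C6, N8, C3 and C2 in that order. The ring's one double bond lies between C6 and N8, the sulfur stays on C4, and both formal charges are gone. C4 is a stereocentre as drawn. The step drawn here, read from left to right, is a 1,3-dipolar cycloaddition of a nitrile ylide to an alkene.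

The saddle point and the minima on both sides were optimised at B3LYP-D3(BJ)/def2-SVP. Every other level below is a single point on those geometries. Questions to keep open: how high is the barrier at the geometry's own level? What does each other level do to it, and by how much? What reaction energy does each level give? The level is B3LYP-D3(BJ)/def2-SVP in the gas phase and the energies are given in electronic energy, unless something else is named; a barrier is counted from the separated molecules.

Shifts before barriers, one level at a time, starting with the change that keeps the functional and then going from one functional to the next. In electronic energy in the gas phase, the change from B3LYP-D3(BJ)/def2-SVP to B3LYP-D3(BJ)/def2-TZVP//B3LYP-D3(BJ)/def2-SVP raises the barrier, counted from the separated molecules, by 1.5 kcal/mol. Next, in electronic energy in the gas phase, the change from B3LYP-D3(BJ)/def2-SVP to M06-2X/6-31G(d)//B3LYP-D3(BJ)/def2-SVP moves the barrier, counted from the separated molecules, by 0.0 kcal/mol, which counts as about the same. Then, in electronic energy in the gas phase, the change from B3LYP-D3(BJ)/def2-SVP to PBE0-D3(BJ)/def2-TZVP//B3LYP-D3(BJ)/def2-SVP moves the barrier, counted from the separated molecules, by 0.0 kcal/mol, which counts as about the same. On to the next name: in electronic energy in the gas phase, the change from B3LYP-D3(BJ)/def2-SVP to ωB97M-V/def2-TZVP//B3LYP-D3(BJ)/def2-SVP raises the barrier, counted from the separated molecules, by 2.6 kcal/mol. Last, in electronic energy in the gas phase, the change from B3LYP-D3(BJ)/def2-SVP to ωB97X-D/def2-SVP//B3LYP-D3(BJ)/def2-SVP raises the barrier, counted from the separated molecules, by 2.5 kcal/mol.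

Now the barriers themselves, in the same order of levels, with the geometry's own level at the head of the row. Keeping the structures of the saddle point and of the minima on both sides as B3LYP-D3(BJ)/def2-SVP gave them, the barrier in electronic energy above the separated molecules in the gas phase is 7.3 kcal/mol at B3LYP-D3(BJ)/def2-SVP, 8.8 kcal/mol at B3LYP-D3(BJ)/def2-TZVP, 7.3 kcal/mol at M06-2X/6-31G(d), 7.3 kcal/mol at PBE0-D3(BJ)/def2-TZVP, 9.9 kcal/mol at ωB97M-V/def2-TZVP and 9.8 kcal/mol at ωB97X-D/def2-SVP.

Now the two ends of the step, the ring against the two starting molecules, again in that order. For the step as a whole the calculation gives a reaction energy in electronic energy between the separate, relaxed molecules of the two sides at B3LYP-D3(BJ)/def2-SVP in the gas phase that comes to -69.4 kcal/mol. Next comes a reaction energy in electronic energy between the separate, relaxed molecules of the two sides at B3LYP-D3(BJ)/def2-TZVP//B3LYP-D3(BJ)/def2-SVP in the gas phase that comes to -64.8 kcal/mol. Then there is a reaction energy in electronic energy between the separate, relaxed molecules of the two sides at M06-2X/6-31G(d)//B3LYP-D3(BJ)/def2-SVP in the gas phase that comes to -80.2 kcal/mol. After that stands a reaction energy in electronic energy between the separate, relaxed molecules of the two sides at PBE0-D3(BJ)/def2-TZVP//B3LYP-D3(BJ)/def2-SVP in the gas phase that comes to -76.0 kcal/mol. Next to it sits a reaction energy in electronic energy between the separate, relaxed molecules of the two sides at ωB97M-V/def2-TZVP//B3LYP-D3(BJ)/def2-SVP in the gas phase that comes to -75.2 kcal/mol. The last entry for these notes is a reaction energy in electronic energy between the separate, relaxed molecules of the two sides at ωB97X-D/def2-SVP//B3LYP-D3(BJ)/def2-SVP in the gas phase that comes to -77.8 kcal/mol.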